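Which bonds have to be made and broken in the step `[BH3-:9][NH3+:6].C/[N:2]=[CH:1]/c1ccccc1Cl>>[BH2:9][NH2:6].C[NH:2][CH2:1]c1ccccc1Cl`, and what does each molecule on the two sides become?

H6-N2 and H9-C1 have to be made, and H6-N6 and B9-H9 have to be broken. The step drawn here, read from left to right, is a transfer of two hydrogens from an amine borane to an imine.

The amine borane on the left is `[BH3-:9][NH3+:6]`, ammonia borane, in which N6 carries a formal positive charge and B9 a formal negative charge. H6 is one of the three hydrogens on N6, and H9 is one of the three hydrogens on B9. The imine on the left is `C/[N:2]=[CH:1]/c1ccccc1Cl`, with a double bond between C1 and N2. N2 bears a methyl group, and C1 bears an ortho-chlorophenyl ring. On the right stand two neutral molecules. One is `[BH2:9][NH2:6]`, aminoborane, which has lost H6 from N6 and H9 from B9, and the formal charges on these two atoms are gone. The other is `C[NH:2][CH2:1]c1ccccc1Cl`, a secondary amine, in which the former H6 stands on N2 and the former H9 on C1. C1-N2 drops to a single bond, and C1 becomes a methylene carbon between the ring and the amine nitrogen.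

The two reaction energies told here are taken between the separate, relaxed molecules of the two sides, as the product side's energy less the reactant side's; the geometries, the harmonic frequencies and the energies all come from one level, B3LYP-D3(BJ)/def2-SVP in the gas phase; the class is one in which two molecules become two others. The correction of this step is +1.6 kcal/mol: its reaction energy is -24.7 kcal/mol in electronic energy and -23.1 kcal/mol with zero-point energy. The correction is a change in zero-point energy, the energy that every vibration keeps even at absolute zero: the product side's less the reactant side's. For the 2,071 computed steps of whatever class in which two molecules become two others, the largest with 23 non-hydrogen atoms, the corrections have their median at +1.2 kcal/mol; -0.2 kcal/mol to +1.8 kcal/mol holds four in five; so a step of no known class is estimated by its electronic reaction energy plus 1.2 kcal/mol, with 1.4 kcal/mol as the margin. A step run backwards has the opposite correction, though, so that estimate holds only for steps like those counted. Within the class, over 127 counted steps, the correction has its median at +1.7 kcal/mol; +1.3 kcal/mol to +2.1 kcal/mol holds four of five; the step told here stands inside that range. The reaction energy with zero-point energy of a further step of this class is estimated by its electronic reaction energy plus 1.7 kcal/mol, the margin being 0.4 kcal/mol (how far that range reaches from its median); a margin here is on the correction alone, not on the reaction energy's own accuracy. Here the rule by the count of molecules yields -23.5 kcal/mol and the calculation -23.1 kcal/mol: a gap of 0.4 kcal/mol, inside that rule's margin of 1.4 kcal/mol. With the class known, -24.7 kcal/mol plus 1.7 kcal/mol comes to -23.0 kcal/mol, which leaves 0.1 kcal/mol to the computed -23.1 kcal/mol, inside the class's margin of 0.4 kcal/mol; of the two the class's rule lands nearer.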